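Here is the drawing to read: `O(C)c1cc(C(/[CH:4]=[CH:5]/c2ncc[nH]2)=O)ccc1OC.o1[cH:3][cH:6][cH:9][cH:1]1>>n1c([nH]cc1)[C@H:5]1[C@H:1]2[CH:9]=[CH:6][C@H:3](O2)[C@@H:4]1C(c1cc(c(OC)cc1)OC)=O`. On the left stands an enone: a ketone on a dimethoxyphenyl ring, with the alkene C4-C5 next to the carbonyl group and an imidazole ring on C5. Beside it stands the furan, whose oxygen is bonded to C1 and C3. On the right, C5-C1 and C4-C3 are new bonds, and the oxygen bridges C1 and C3. C4-C5 becomes single, and C9-C6 rises to a double bond.

As drawn, the step is a Diels-Alder reaction.

The forecaster was given the structures, the bonds that change, the method and the questions, and no number. The forecaster judged the furan a poor diene, since the reaction would cost it the stabilisation of its ring. The forecaster thought the ketone would activate the alkene, and it expected the electron-rich dimethoxyphenyl ring to weaken that activation. The imidazole on C5 was thought to add little activation. The forecaster assumed that attraction between the two partners would add to the apparent barrier.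

The forecaster expected the two new bonds to differ at the saddle point. The forecaster reasoned that C5 would be the electrophilic end of the enone and would carry the larger coefficient in the acceptor orbital. It reasoned that C1 should bond to C5 first. The forecaster pictured charge from the furan gathering on C4 and in the carbonyl group, and it expected C4-C3 to remain clearly the longer of the pair.

Now the calculation. Both energies and geometries were computed with the neural network potential OrbMol v2. The potential was fitted to ωB97M-V with def2-TZVPD. Geometries and energies both carry a correction from a small network trained on related steps at the potential's target DFT level. Gas-phase electronic energy is meant, measured from the two partners' complex.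

How high is the climb? The calculation arrives at a barrier of 24.3 kcal/mol, and the blind guess of 24.0 kcal/mol for the barrier proved 0.3 kcal/mol too low. For the step as a whole there is an energy change of -5.4 kcal/mol between the minima at either end. A single conformer and arrangement of the partners was followed, and a lower one is not ruled out.

Next comes the transition state itself. GFN2-xTB yielded the Wiberg bond orders and the charges. The old alkene shows a bond order of 1.39 for C4-C5 in the transition state. Around the furan ring stand a bond order of 1.29 for C1-C9, a bond order of 1.56 for C9-C6 and a bond order of 1.31 for C6-C3. The forming bonds carry a bond order of 0.37 for C5-C1 and a bond order of 0.34 for C4-C3.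

For scale, the finished bonds show C5-C1 measuring 1.57 Å at the end of the path and a C4-C3 distance of 1.57 Å in the path's last minimum. The saddle point has C5-C1 at 2.09 Å. The forecast of 2.07 Å for C5-C1 turned out 0.02 Å too short. The other new bond stands at a C4-C3 distance of 2.14 Å in the transition structure; the forecast of 2.40 Å for C4-C3 lay 0.26 Å too long. The carbonyl group on the alkene lies away from the diene (exo), and the other approach is not told here.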